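Notes on this step, groups at the reacting atoms first, straight off the drawing: `Br[C:2]#[N+:1][O-:7].C[C:5](c1ncco1)=[O:9]>>C[C@@:5]1(c2ncco2)[O:7][N:1]=[C:2](Br)[O:9]1`. As drawn, from left to right, this step is a 1,3-dipolar cycloaddition of a nitrile oxide to a carbonyl group.

The nitrile oxide is `[O-:7][N+:1]#[C:2]Br`. Its carbon end, C2, carries a bromine atom and is tied by a triple bond to N1, which has the formal plus charge. N1 also carries O7, which has the formal minus charge. The carbonyl partner is `C[C:5](=[O:9])c1ncco1`. Its carbonyl carbon, C5, carries a methyl group and an oxazole ring, and O9 is the carbonyl oxygen. The oxazole ring has five atoms, one of them a nitrogen and one an oxygen. The ring carbon attached to C5 stands directly between those two heteroatoms. None of the ring atoms carries a label, and the ring is drawn the same on both sides of the arrow.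

Two bonds form, and they pair the ends of the two molecules crosswise: C2-O9 forms between the bromine-bearing carbon and the carbonyl oxygen, and O7-C5 forms between the oxygen of the nitrile oxide and the carbonyl carbon. In the same step, C2-N1 drops to a double bond and O9-C5 drops to a single bond.

The product is `C[C@@:5]1(c2ncco2)[O:7][N:1]=[C:2](Br)[O:9]1`. What is new in it is a five-membered ring that runs C5, O7, N1, C2, O9 and back to C5. C5 now bears two ring oxygens beside its methyl group and oxazole ring, and it is a stereocentre as drawn. C2 keeps its bromine, and the formal charges are gone.

Geometries from B3LYP-D3(BJ)/def2-SVP; on them electronic energies in the gas phase, barriers from the separated molecules. The barrier of this step: 8.9 kcal/mol at B3LYP-D3(BJ)/def2-SVP; 11.7 kcal/mol at ωB97M-V/def2-TZVP; the move, +2.8 kcal/mol. That move has a median of +2.2 kcal/mol in its class (53 steps computed alike) and runs from +1.5 kcal/mol to +3.0 kcal/mol in eight of ten: this step lies inside that span. What to allow for on a next step of this class computed alike: 0.8 kcal/mol around the barrier at B3LYP-D3(BJ)/def2-SVP with the class's median added, as in eight of ten or more of these steps. For this step the sum is 11.1 kcal/mol and the barrier at ωB97M-V/def2-TZVP 11.7 kcal/mol: 0.6 kcal/mol apart, within the allowance; with nothing added the two barriers lie 2.8 kcal/mol apart; this step is itself among the 53 steps counted.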